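In `C=[CH:4][CH:1](C)[C:6](C)=[O:2].[OH2:9]>>C=[CH:4][C:6](C)([OH:2])[CH:1](C)[OH:9]`, the groups on and next to the reacting atoms can be read directly from the drawing: C6 is a ketone carbon bearing a methyl group and doubly bonded to O2, and its neighbour C1 bears a methyl group, a hydrogen and the vinyl group, whose inner carbon is C4. What changes in this step is this: a carbon-carbon bond forms, a carbon-oxygen bond forms, a hydrogen-oxygen bond forms, a carbon-carbon bond breaks, a hydrogen-oxygen bond breaks and a carbon-oxygen double bond becomes a single bond; the class of this step holds steps that start from two molecules, taken from a public data set and computed anew, that share one pattern of such changes with it. For the class it counts which bonds change and which of them share an atom, nothing else in the molecules; no member has more than 10 non-hydrogen atoms. The partner of the ketone is water, `[OH2:9]`, in which O9 bears H9 and a second hydrogen, and both molecules are neutral as drawn. On the carbon skeleton, C1-C4 breaks and C6-C4 forms, which moves the vinyl group from C1 to the ketone carbon C6. The water molecule is divided across the skeleton: O9-H9 breaks, C1-O9 forms, so that O9 takes the place of C4 on C1, and O2-H9 forms at the ketone oxygen. C6-O2 drops to a single bond. At the saddle point the reacting atoms form a ring of six atoms: C1, C4, C6, O2, H9 and O9. The product, `C=[CH:4][C:6](C)([OH:2])[CH:1](C)[OH:9]`, is a diol on adjacent carbons, in which C6 now bears a hydroxyl group, the vinyl group and its methyl group, and C1 bears a hydroxyl group, its methyl group and its hydrogen. B3LYP-D3(BJ)/def2-SVP for energies, geometries and harmonic frequencies alike, ideal gases at 298.15 K and 1 atm each; in this class two molecules meet at the saddle point, and barriers count from the separated molecules. A free energy of activation holds more than the electronic barrier: the changes in zero-point energy and thermal enthalpy, and the entropy change times minus the temperature. This step's barrier goes from 59.5 kcal/mol in electronic energy to 71.3 kcal/mol in free energy: by +11.8 kcal/mol. +12.7 kcal/mol is the entropy term by itself: where two molecules moved and turned freely, one unit does so at the saddle point, and the rest has become vibration. In the 33 steps counted for this class the median correction is +10.9 kcal/mol, four in five from +9.7 kcal/mol to +11.7 kcal/mol; this step's correction lies over that range. Adding 10.9 kcal/mol to the electronic barrier of each of these steps gave the one in free energy to within 1.2 kcal/mol in at least four cases in five: the margin to keep. The rule's answer for this step is 70.4 kcal/mol, the calculated barrier 71.3 kcal/mol; they part by 0.9 kcal/mol: inside the margin; the margin is the greater distance from the median to an end of the range, so a step past the end nearer the median may still fall inside it.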